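`COc1ccccc1[C:1]1=[C:3](C#N)[C@H:4]2O[C@@H:8]1[CH:5]=[CH:6]2>>COc1ccccc1[C:1]#[C:3]C#N.o1[cH:4][cH:6][cH:5][cH:8]1`

`CC[C:1]1=[C:3](C#N)[C@@H:4]2O[C@H:8]1[CH:5]=[CH:6]2>>CC[C:1]#[C:3]C#N.o1[cH:4][cH:6][cH:5][cH:8]1`

The pair shown is made of two reactions of a single class: from left to right as drawn, a retro-Diels-Alder loss of an alkyne from a 7-oxanorbornadiene to a furan each time.

Both members share one bicyclic core on the left-hand side and one furan on the right-hand side. In the 2-methoxyphenyl member and the ethyl member alike, the left-hand side is a single molecule: a six-membered carbon ring of C1, C3, C4, C6, C5 and C8, with an oxygen atom bridging C4 and C8, C1-C3 and C6-C5 as double bonds, and a cyano group on C3. The right-hand side of each member holds two molecules: the furan, a five-membered ring of the bridging oxygen with C4, C6, C5 and C8, and an open chain that contains C1 and C3. The bonds C4-C3 and C8-C1 are gone on the right-hand side, and these two breaks separate the two molecules. C1-C3 rises to a triple bond. C4-C6 rises to a double bond, C5-C8 rises to a double bond, and C6-C5 drops to a single bond.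

The one group that is changed stands on C1: a 2-methoxyphenyl group in the 2-methoxyphenyl member, an ethyl group in the ethyl member. On the left-hand side, that group is attached directly to C1, an atom at one end of both C8-C1 and C1-C3. On the right-hand side, it stands on the same atom, now an end of the triple bond, and C3 at the other end carries the cyano group. The furan contains no part of the changed group.

Lower means more negative or less positive, and a lower member is named only where the two differ by more than 1.0 kcal/mol; either member's reaction energy is a difference between the separate, relaxed molecules of the two sides: right-hand side less left-hand side; the same structures, optimised at B3LYP-D3(BJ)/def2-SVP, are used for both kinds of energy, and the harmonic frequencies come from that level; what is compared throughout is the reaction energy at B3LYP-D3(BJ)/def2-SVP in the gas phase; free energy is meant at 298.15 K, with each molecule as an ideal gas at 1 atm; two product molecules have more free motion than the one reactant had, and only the free energy counts that gain of entropy.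

In electronic energy the 2-methoxyphenyl member shows a reaction energy of 13.8 kcal/mol, the ethyl member one of 11.7 kcal/mol; the difference comes to 2.1 kcal/mol, and the lower value belongs to the ethyl member.

For the reaction energy in free energy the calculation returns -2.8 kcal/mol for the 2-methoxyphenyl member and -4.3 kcal/mol for the ethyl member; the difference comes to 1.5 kcal/mol, and the lower value belongs to the ethyl member.

The ethyl member's reaction energy less the 2-methoxyphenyl member's equals the energy of an exchange on paper, in which the ethyl member's reaction runs forwards and the 2-methoxyphenyl member's backwards.

The shifts from electronic energy to free energy are -16.6 kcal/mol (the 2-methoxyphenyl member) and -16.0 kcal/mol (the ethyl member); the difference reads -2.1 kcal/mol in electronic energy and -1.5 kcal/mol in free energy and so changes by 0.6 kcal/mol.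

From 157 reactions of this class 202 pairs were formed and counted: the median sizes are 15.3 kcal/mol for the shift of a reaction energy and 0.3 kcal/mol for the change of a difference; in eight pairs out of ten the change stays at 1.3 kcal/mol or less; of 108 pairs with a lower member in electronic energy, that member is still the lower in free energy in 94, the other one in none, and the call is too close in 14; that count includes this pair.

For one more pair from the class, the difference in electronic energy is kept as the estimate in free energy, with 1.3 kcal/mol either way covering eight cases out of ten; the ranking is kept in 94 of 108 ranked pairs; the 0.3 kcal/mol of a difference compares with 15.3 kcal/mol for a reaction energy on its own: at least double; what is measured is the change of the kind of energy, not the error of the harmonic treatment.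

Carried over unchanged, this pair's difference would be off by 0.6 kcal/mol, within the 1.3 kcal/mol allowed; the ethyl member stays the lower member, in electronic energy and in free energy.

How often such an estimate holds was counted on some computed cases of the class; for further cases it may hold less often.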